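A: The problem as set. Given is the step `C[C@@H:4]([O:2]N)[CH:5](O)[OH:6]>>C[C@H:4]([OH:6])[C@H:5](O)[O:2]N`. What follows is electronic energy at B3LYP-D3/TZVP in the gas phase wherever nothing else is named, with each barrier counted from the reactant as the data set optimised it on its own. Bond orders and charges are ours, at B3LYP-D3(BJ)/def2-SVP on the geometries of the RGD1 data set; the energies are that set's own, at B3LYP-D3/TZVP; the set assigned the saddle point to this reaction with a trained classifier, and it reports no path followed from it at a DFT level. How high is the barrier of this step, and what is its reaction energy?

B: Read the structures for me before anything else.

A: In the reactant C4 carries a methyl group and the aminooxy group, bound through O2. Its neighbour C5 carries two hydroxyl groups, one of them through O6. In the product the two oxygen substituents have changed places. So C4-O2 breaks and C5-O6 breaks, while C5-O2 forms and C4-O6 forms. The four reacting atoms make a ring of four at the saddle point.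

B: What would one expect for that ring from the drawing alone?

A: The forecaster pictured both oxygens bridging the two carbons, each with partial bonds to both. It reasoned that the second hydroxyl group on C5 would stabilise that carbon as O6 departs, so that the incoming O2 could stay rather distant from C5. The forecaster argued that C4 has only a methyl group to help it, so that O6 should need a closer approach there. It thought the amino group would make O2 a poorer nucleophile, which would again stretch the new bond to C5.

B: And the distances?

A: On the bond to C5: the blind forecast of 2.08 Å for C5-O2 at the transition state came out exactly right, which counts as a hit. On the bond to C4: the forecast of 1.95 Å for C4-O6 came out 0.01 Å too short, which counts as a hit. For the two breaking bonds, C5-O6 at the transition state, 2.00 Å, and C4-O2, 2.01 Å, are about the same.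

B: Lengths are one measure. How far has each bond changed?

A: A word on the measure: the bond orders are of Wiberg's kind, in the IAO basis and the charges are IAO charges, at B3LYP-D3(BJ)/def2-SVP on the data set's geometries. On the breaking pair: C5-O6 has made 69% of its change in bond order at the transition state, and C4-O2 has made 66% of its change in bond order. On the forming pair: C5-O2 has made 27% of its change in bond order, and C4-O6 has made 38% of its change in bond order.

B: Then how does breaking compare with forming at each carbon?

A: At C5, at the transition state, C5-O6 is further along than C5-O2. At C4, at the transition state, C4-O2 is further along than C4-O6. Over the whole ring, on average the four forming and breaking bonds stand at 50% of their change in bond order at the transition state, and the calculation gives a synchronicity of 0.77 at the transition state.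

B: Where does the charge sit in that picture?

A: The calculation gives O6 with a charge of -0.68 e at the transition state and O2 with a charge of -0.50 e. The carbons appear as C5 with a charge of 0.29 e and C4 with a charge of 0.12 e.

B: Now the height. What did the forecaster make of it?

A: The forecaster reasoned that a four-centred exchange with two oxygens migrating and no outside help should be costly. It expected the support at C5 to give some relief.

B: And the calculation?

A: For this step the calculation gives a barrier in electronic energy at B3LYP-D3/TZVP in the gas phase (above the reactant as the data set optimised it on its own) that comes to 71.9 kcal/mol. On the barrier: the blind forecast of 45.0 kcal/mol for the barrier in electronic energy at B3LYP-D3/TZVP in the gas phase (above the reactant as the data set optimised it on its own) came out 26.9 kcal/mol too low.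

B: Reactant and product hold the same kinds of bonds. What of the balance between them?

A: The calculation gives a reaction energy of -1.7 kcal/mol in electronic energy at B3LYP-D3/TZVP in the gas phase (between the molecules of the two sides, each as the data set optimised it on its own). For the way back it gives a 73.6 kcal/mol reverse barrier in electronic energy at B3LYP-D3/TZVP in the gas phase (above the product as the data set optimised it on its own).

The answer: a barrier of 71.9 kcal/mol in electronic energy at B3LYP-D3/TZVP in the gas phase (above the reactant as the data set optimised it on its own); a reaction energy of -1.7 kcal/mol in electronic energy at B3LYP-D3/TZVP in the gas phase (between the molecules of the two sides, each as the data set optimised it on its own).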